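Let us put the two structures side by side on the board, `C[N:3]1[C:1](N)(O)[C:7]1(C)[OH:9]` on the left and `C/[N:3]=[C:7](/C)[C:1](N)(O)[OH:9]` on the right. The forecaster pictured a ring opening joined to a hydroxyl shift, all in one step. On the left we draw a ring of three atoms, N3, C1 and C7. C1 carries an amino group and a hydroxyl group, C7 carries a methyl group and the hydroxyl oxygen O9, and N3 carries a methyl group. On the right the ring is gone. C1-N3 breaks, C7-O9 breaks, C1-O9 forms, and C7-N3 rises to a double bond.

The forecaster reasoned that the amino and hydroxyl groups on C1 would steady the electron deficiency that develops there as the ring opens. It reasoned that C1 would then pull the migrating oxygen toward itself. To the forecaster, the density set free on N3 should flow into the bond to C7 while O9 leaves, so that C7 would stay well supplied with electrons. The opening of the small ring was expected to help as well. Against all this the forecaster thought that moving an oxygen between two carbons in a neutral molecule would be costly, and that one carbon-oxygen bond would be given up before the new one is complete. Weighing both sides, the forecaster expected a climb that is demanding yet still within reach.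

For the geometry, the forecaster pictured O9 bridging the two carbons, partly bound to each. It expected the old bond to C7 to be somewhat the shorter of the two, since the support at C1 should let the shift start while the old bond is still partly there. With breaking and forming thought to be about equally advanced, the forecaster guessed a transition state midway along the path.

Now we turn to the calculation, beginning with the geometry. At the saddle point the reacting atoms form a ring of four atoms, and the structure has a single imaginary frequency of 347i cm-1. We start with the bond that has to be made, where the optimised structure has a C1-O9 distance of 2.19 Å at the transition state. The forecast of 2.05 Å for C1-O9 came out 0.14 Å too short, which counts as a hit. Next we look at the bond that O9 gives up, which begins with a C7-O9 distance of 1.38 Å at the reactant end of the path and reaches a C7-O9 distance of 1.68 Å at the transition state. On that length, the forecast of 1.90 Å for C7-O9 came out 0.22 Å too long. The ring bond goes from a C1-N3 distance of 1.44 Å at the reactant end of the path to a C1-N3 distance of 2.46 Å at the transition state.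

How far has each bond come? A word on the bookkeeping is due here: the bond orders are of Wiberg's kind, in the IAO basis and the charges are IAO charges, at B3LYP-D3(BJ)/def2-SVP. For the ring bond, C1-N3 stands at 91% of its change in bond order at the transition state. For the departing oxygen, C7-O9 stands at 47% of its change in bond order, and for its new attachment, C1-O9 stands at 15% of its change in bond order. Breaking thus runs ahead of forming, whereas the forecaster had thought the two about equally advanced. Between the two breaking bonds, the bond order of C7-O9 at the transition state, 0.55, is larger than that of C1-N3, 0.12. The nitrogen meanwhile shows a C7-N3 bond order of 1.44 at the transition state. The motion at the saddle point itself is worth a glance: C7-O9 makes up 88% of the stretching of the three forming and breaking bonds in the imaginary mode. Averaging over the bonds, the three forming and breaking bonds have made 51% of their change in bond order on average at the transition state. As to where the saddle point lies along the path, the blind forecast that the transition state would be central holds: this is a central transition state.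

That leaves the energies, and we write the convention on the board once: energies are given in electronic energy at ωB97M-V/def2-TZVP//B3LYP-D3(BJ)/def2-SVP in the gas phase, unless something else is named, and a barrier is counted from the minimum at the reactant end of the path. Across the whole step we have a reaction energy in electronic energy between the minima at the two ends of the path at ωB97M-V/def2-TZVP//B3LYP-D3(BJ)/def2-SVP in the gas phase that comes to -10.9 kcal/mol. The climb to the saddle point comes out as a 49.0 kcal/mol barrier in electronic energy above the minimum at the reactant end of the path at ωB97M-V/def2-TZVP//B3LYP-D3(BJ)/def2-SVP in the gas phase. For the height, the blind forecast of 35.0 kcal/mol for the barrier in electronic energy above the minimum at the reactant end of the path at ωB97M-V/def2-TZVP//B3LYP-D3(BJ)/def2-SVP in the gas phase came out 14.0 kcal/mol too low.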